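What is the barrier of this step in two kinds of calculation on one set of geometries, where does the gap between them stand among the steps of its class, and what allowance does a next step of the class need? As drawn in `C[CH:7]=[O:9].[H]/N=[C:6](/C)[O:2]C>>[H]/N=[C:6](/C)[O:9][CH:7](C)[O:2]C`, the carbonyl carbon C7 of acetaldehyde bears a methyl group and a hydrogen, and C6 of methyl acetimidate bears a methyl group, a doubly bonded nitrogen with its hydrogen, and the oxygen O2, whose other substituent is a methyl group. In this step two carbon-oxygen bonds form, a carbon-oxygen bond breaks and a carbon-oxygen double bond becomes a single bond; the steps of its class, steps that start from two molecules, taken from a public data set and computed anew, all share this pattern of bonds between the same elements. The class takes in which changing bonds share an atom and leaves out all else in a structure; in size the members go up to 10 non-hydrogen atoms. Two pairs of atoms are joined across the two molecules: the methoxy oxygen O2 with the carbonyl carbon C7, and the carbonyl oxygen O9 with C6. O2-C7 forms and C6-O9 forms; C6-O2 breaks and C7-O9 drops to a single bond. At the saddle point, C6, O2, C7 and O9 make up a ring of four atoms. New in the product is a carbon with two oxygens on it: C7 holds O9 and the methoxy oxygen O2 beside its methyl group and hydrogen, and O9 links C7 to C6. Barriers from the separated molecules, in electronic energy, in the gas phase, on geometries optimised at B3LYP-D3(BJ)/def2-SVP. This step's barrier is 50.1 kcal/mol at B3LYP/def2-SVP and 44.5 kcal/mol at B3LYP-D3(BJ)/def2-SVP: it moves by -5.6 kcal/mol. That move has a median of -4.5 kcal/mol in its class (102 steps computed alike) and runs from -6.0 kcal/mol to -3.7 kcal/mol in eight of ten: this step lies inside that span. An estimate for a next step of the class computed alike: its barrier at B3LYP/def2-SVP and the class's median on top, 1.5 kcal/mol either way, for the barrier at B3LYP-D3(BJ)/def2-SVP; eight of ten or more of the counted steps bear that out. Taken as it is, this step's barrier at B3LYP/def2-SVP misses the one at B3LYP-D3(BJ)/def2-SVP by 5.6 kcal/mol; the class's median added gives a sum of 45.6 kcal/mol, 1.1 kcal/mol away: within the allowance. The 102 steps counted include this step.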